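Notes to self. I start at the reactant end of the path, with every bond as drawn on the left of this scheme: `COc1ccc(CC[S@@H+:2][SiH2-:4])cc1>>COc1ccc(CC[S:2][SiH3:4])cc1`. On that left side S2 has three neighbours: the methylene end of the two-carbon chain, Si4 and H2. S2 bears a formal plus charge. Si4 bears a formal minus charge, and its neighbours are S2 and two hydrogens that carry no label. The chain runs from S2 to a benzene ring, and the ring has a methoxy group as its other substituent. On the right side S2 has two neighbours, the chain and Si4, and Si4 has three hydrogens, the former H2 among them. Both formal charges are gone there. S2 and Si4 stay joined on both sides. The ring, the methoxy group and the chain are drawn alike on both sides as well. Read off the drawing, the S2-H2 bond breaks and the Si4-H2 bond forms, in the same step. H2 is the atom that changes partner. The step drawn here, read from left to right, is a shift of a hydrogen from sulfur to silicon in the Lewis adduct of a silylene with a single thiol molecule, the second half of the insertion into the S-H bond, computed in the gas phase.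

What I want from the path: the distances around H2, the place of the transition state, the height of the climb. Two conventions for everything that comes next. Unless something else is named, an energy here is an electronic energy at B3LYP-D3(BJ)/def2-SVP in the gas phase and a barrier is counted from the minimum at the reactant end of the path. By bond order is meant the Wiberg bond order in the IAO basis, by charge the IAO charge.

Take H2 and its distances to Si4 and S2: where do they stand at an early point of the stretch, and what is the energy there? At 11% of the stretch of the path in which the bonds change, the electronic energy at B3LYP-D3(BJ)/def2-SVP in the gas phase is 8.9 kcal/mol above the minimum at the reactant end of the path, with Si4-H2 at 2.18 Å (bond order 0.09), S2-H2 at 1.38 Å (0.87). H2 is still the atom to follow. Along this path, along the path the bonds change in one stage.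

Where does the transition state lie? The transition state lies at 63% of the stretch of the path in which the bonds change. Judged by how far the bond changes have come, the transition state is late.

How high is the climb to that saddle point? In the calculation the climb comes out as a barrier of 13.8 kcal/mol at B3LYP-D3(BJ)/def2-SVP in the gas phase, in electronic energy, above the minimum at the reactant end of the path. Beside it stands a barrier of 18.2 kcal/mol at ωB97M-V/def2-TZVP//B3LYP-D3(BJ)/def2-SVP in the gas phase, in electronic energy, above the minimum at the reactant end of the path.

Further along the stretch, what are the lengths and bond orders of Si4-H2 and S2-H2? At 95% of the stretch of the path in which the bonds change, the electronic energy at B3LYP-D3(BJ)/def2-SVP in the gas phase is 8.1 kcal/mol above the minimum at the reactant end of the path, with Si4-H2 at 1.51 Å (bond order 0.85), S2-H2 at 2.02 Å (0.12). At 95% of that stretch the path is not yet at its end: the energy there lies 54.2 kcal/mol above the minimum at the product end of the path. The calculation gives a reaction energy of -46.1 kcal/mol at B3LYP-D3(BJ)/def2-SVP in the gas phase, in electronic energy, between the minima at the two ends of the path.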